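`COC[NH2+:8][BH3-:4].C1CC1[CH:5]=[O:3]>>COC[NH:8][BH2:4].C1CC1[CH2:5][OH:3]`

`CCC[NH2+:8][BH3-:4].C1CC1[CH:5]=[O:3]>>CCC[NH:8][BH2:4].C1CC1[CH2:5][OH:3]`

The two reactions shown share their class: either one, taken from left to right as drawn, is a transfer of two hydrogens from an amine borane to a carbonyl group.

Common to the two reactions are the aldehyde on the left-hand side, whose carbonyl carbon C5 carries a three-membered carbon ring and is double-bonded to O3, and the alcohol on the right-hand side, in which C5 bears the former H4 and O3 bears the former H8. Beside the aldehyde, the left-hand side of the methoxymethyl member and of the propyl member holds an amine borane, with a formal positive charge on N8 and a formal negative charge on B4. Beside the alcohol, the right-hand side holds a neutral boron-nitrogen compound, in which N8 and B4 remain bonded to one another and carry no formal charge. The right-hand side has two bonds that the left-hand side lacks: H4-C5 and H8-O3. Two are gone: B4-H4 and H8-N8. C5-O3 drops to a single bond. The one group that is changed stands on N8, an atom whose bonds change, on the left-hand side and on the right-hand side alike: methoxymethyl in the methoxymethyl member, propyl in the propyl member. Each group is joined to N8 through a methylene carbon. The next atom out along the chain is an oxygen in the methoxymethyl member and a carbon in the propyl member, and it carries a methyl end in each.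

A reaction energy is, for both members, the difference between the separate, relaxed molecules of the two sides, left-hand side subtracted from right-hand side; the same structures, those optimised at B3LYP-D3(BJ)/def2-SVP, are used at both levels; only the level changes; the reaction energies stay electronic and in the gas phase; a difference of 1.0 kcal/mol or less is too close to call; above that, the lower reaction energy is the more negative or less positive one.

The methoxymethyl member has a reaction energy of -18.6 kcal/mol at B3LYP-D3(BJ)/def2-SVP, the propyl member one of -17.4 kcal/mol; the two differ by 1.2 kcal/mol, with the methoxymethyl member the lower.

For the reaction energy at ωB97M-V/def2-TZVP the calculation returns -20.3 kcal/mol for the methoxymethyl member and -18.9 kcal/mol for the propyl member, so that the methoxymethyl member lies 1.4 kcal/mol lower.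

Subtracting the methoxymethyl member's reaction energy from the propyl member's gives the energy of a formal exchange: the propyl member's reaction forwards, the methoxymethyl member's backwards.

The shifts from B3LYP-D3(BJ)/def2-SVP to ωB97M-V/def2-TZVP are -1.7 kcal/mol (the methoxymethyl member) and -1.5 kcal/mol (the propyl member); that takes the difference from +1.2 kcal/mol to +1.4 kcal/mol: a change of 0.2 kcal/mol.

In this class, where 271 pairs of 249 reactions are counted, by size, reaction energies shift by 1.7 kcal/mol in the median and differences change by 0.5 kcal/mol; eight in ten differences change by no more than 1.3 kcal/mol; a lower member can be named at B3LYP-D3(BJ)/def2-SVP in 198 pairs: at ωB97M-V/def2-TZVP the same member is lower in 183, the other in none, and the call is too close in 15; this pair is part of that count.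

If a further pair from the class is to be judged, the difference at ωB97M-V/def2-TZVP can be put equal to the one at B3LYP-D3(BJ)/def2-SVP, a rule that is off by 1.3 kcal/mol or less eight times out of ten; the lower member stays the lower in 183 of 198 pairs that can be ranked; the 0.5 kcal/mol of a difference compares with 1.7 kcal/mol for a reaction energy on its own: at least double; what is measured is the change of level, not the error of either level.

For this pair the rule is off by 0.2 kcal/mol, a miss within the 1.3 kcal/mol that covers eight pairs in ten; and the methoxymethyl member keeps the lower reaction energy from B3LYP-D3(BJ)/def2-SVP to ωB97M-V/def2-TZVP.

How often such an estimate holds was counted on some computed cases of the class; for further cases it may hold less often.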